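I start with the frontier orbital energies of the two molecules in `CO[c:8]1[cH:5][cH:1]o[cH:7]1.COC(OC)[CH:9]=[O:2]>>COC(OC)[C@@H:9]1[C@H:7]2O[C@H:1]([CH:5]=[C:8]2OC)[O:2]1`. Partner A is `CO[c:8]1[cH:5][cH:1]o[cH:7]1`, which bears C1, C5, C7 and C8, and partner B is `COC([CH:9]=[O:2])OC`, which bears O2 and C9. Partner A has the HOMO of partner A at -5.8 eV at B3LYP-D3(BJ)/def2-SVP and the LUMO of partner A at 0.3 eV at B3LYP-D3(BJ)/def2-SVP. Partner B has the HOMO of partner B at -7.0 eV at B3LYP-D3(BJ)/def2-SVP and the LUMO of partner B at -1.2 eV at B3LYP-D3(BJ)/def2-SVP. Which pairing of filled and empty orbital lies closer? The gap from the HOMO of partner A to the LUMO of partner B at B3LYP-D3(BJ)/def2-SVP, 4.6 eV, is smaller than the gap from the HOMO of partner B to the LUMO of partner A at B3LYP-D3(BJ)/def2-SVP, 7.2 eV. I take that and move on to the drawing.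

The step drawn here, read from left to right, is a hetero-Diels-Alder reaction of a diene with a heterodienophile.

I read the bonds now. Two bonds must form: C7-C9 and C1-O2. No bond breaks. C8-C5 rises to a double bond. C7-C8 drops to a single bond, C5-C1 drops to a single bond, and C9-O2 drops to a single bond. I check the neighbours too. C8 carries the methoxy group and stands next to C7. C9 carries the dimethoxymethyl group. So the two ends of the new connection differ. Do the bonds change in a single passage, and which of the two new bonds moves first?

I fix my terms: by bond order is meant the Wiberg bond order in the IAO basis, by charge the IAO charge, at B3LYP-D3(BJ)/def2-SVP. Along the path the bonds change in one stage. Along the path C7-C9 changes before C1-O2.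

Now the saddle point. The reacting atoms form a ring of six atoms there, and the shape is endo. The optimised structure has 1.82 Å for C7-C9 and 2.11 Å for C1-O2 at the transition state. The path ends with a C7-C9 distance of 1.57 Å at the product end of the path and a C1-O2 distance of 1.45 Å. How far has each new bond come? C7-C9 stands at 65% of its change in bond order at the transition state, and C1-O2 stands at 35% of its change in bond order. Where does this point lie on the path? The transition state is central. I note a synchronicity of 0.70 at the transition state as well.

Which partner gives electrons? Partner A has given up 0.35 e of charge at the transition state.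

Now the energies. The setting, unless another is named: electronic energy, ωB97M-V/def2-TZVP//B3LYP-D3(BJ)/def2-SVP, the gas phase, with a barrier measured from the separated molecules. What does it cost to bend each partner into shape? The electronic distortion energy of partner A at B3LYP-D3(BJ)/def2-SVP in the gas phase, 26.5 kcal/mol, is larger than that of partner B, 20.4 kcal/mol. What comes back from their contact? The calculation has an electronic interaction energy of -34.1 kcal/mol between the two distorted partners at the transition state at B3LYP-D3(BJ)/def2-SVP in the gas phase.

How high is the climb? I find a 14.6 kcal/mol barrier above the separated molecules, in electronic energy at ωB97M-V/def2-TZVP//B3LYP-D3(BJ)/def2-SVP in the gas phase. Where does the step end? It ends with a reaction energy of -8.4 kcal/mol between the separate, relaxed molecules of the two sides, in electronic energy at ωB97M-V/def2-TZVP//B3LYP-D3(BJ)/def2-SVP in the gas phase.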